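Let us put the step on the board and read it slowly: `Fc1cccc([C:9]#[CH:1])c1.C[BH:8]C>>C[B:8](C)[C:9](c1cccc(F)c1)=[CH2:1]`. On the left we have two molecules. In the first, C9 and C1 are the two ends of a triple bond. C9 carries a benzene ring, and that ring has a fluorine in the meta position. C1 carries one hydrogen. In the second molecule, B8 carries two methyl groups and the hydrogen H8. On the right there is one molecule. B8 still carries both methyl groups and now stands on C9, next to the ring. The former H8 now stands on C1, and C1 carries two hydrogens, a methylene end.

Now the bookkeeping. C9-B8 forms, C1-H8 forms, and B8-H8 breaks. C9-C1 is drawn triple on the left and double on the right. The carbon that takes the boron is the one bearing the ring, and the carbon that takes the hydrogen is the terminal one, and we take the step as it is drawn. The step drawn here, read from left to right, is a hydroboration of an alkyne by a free monomeric borane, boron and hydrogen adding to one side over four centres.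

That gives us the atoms to watch: C9, C1, B8 and H8. The drawing is silent on energies and on the path between the two sides, and for those we turn to the calculation. Two conventions for the board: unless something else is named, an energy here is an electronic energy at B3LYP-D3(BJ)/def2-SVP in the gas phase and a barrier is counted from the complex of the two partners. Alongside it, bond orders are Wiberg bond orders in the IAO basis and charges are IAO charges.

Three questions go up next, one at a time. Where does the transition state lie? The transition state is reached at 42% of the stretch of the path in which the bonds change. How high is the barrier? The calculation finds a 7.8 kcal/mol barrier at B3LYP-D3(BJ)/def2-SVP in the gas phase, in electronic energy, above the complex of the two partners. Beside it stands an 8.2 kcal/mol barrier at ωB97M-V/def2-TZVP//B3LYP-D3(BJ)/def2-SVP in the gas phase, in electronic energy, above the complex of the two partners. And how far have the bond changes come at that point? Judged by how far the bond changes have come at the transition state, 30% on average (under 40% early, over 60% late), the transition state is early; the per cent of the stretch says where it lies on the way, which is another measure. The path runs in one stage.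

With those answers on the board we go back to the four atoms. At the transition state we look at B8 with its neighbours C9 and H8, and at C1 with H8: once 42% of the stretch of the path in which the bonds change lies behind, the electronic energy at B3LYP-D3(BJ)/def2-SVP in the gas phase has come to 7.8 kcal/mol above the complex of the two partners; C9-B8 measures 1.81 Å (bond order 0.50), C1-H8 measures 1.75 Å (0.16), B8-H8 measures 1.26 Å (0.71). Then we take the same three bonds, C9-B8, C1-H8 and B8-H8, once again: once 99% of that stretch lies behind, the energy has come to -28.4 kcal/mol; C9-B8 measures 1.56 Å (bond order 0.91), C1-H8 measures 1.11 Å (0.93), B8-H8 measures 2.21 Å (0.03). The point at 99% of that stretch is not the path's end: its energy stands 17.1 kcal/mol above the minimum at the product end of the path. For the step we have a reaction energy of -45.5 kcal/mol at B3LYP-D3(BJ)/def2-SVP in the gas phase, in electronic energy, between the minima at the two ends of the path.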